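The reaction is drawn as `c1cncc(-c2c[c:3]([O:2][CH2:10][CH:6]=[CH2:7])[cH:4][cH:1][cH:11]2)c1>>C1=C(c2cccnc2)[CH:11]=[CH:1][C@@H:4]([CH2:7][CH:6]=[CH2:10])[C:3]1=[O:2]`. On the left, C3 of a benzene ring carries O2, and O2 carries the allyl chain: the methylene carbon C10 is bound to oxygen, and C6 is joined by a double bond to the terminal carbon C7. Beside C3 stands C4, a ring carbon bearing hydrogen. The remaining substituent is a pyridine ring, joined by a carbon-carbon bond to the unlabelled ring carbon para to C4.

Reading across to the right, O2-C10 breaks and C4-C7 forms. C3-O2 rises to a double bond, C10-C6 rises to a double bond, and C6-C7 drops to a single bond. Within the ring, C4-C3 and C4-C1 drop to single bonds and C1-C11 rises to a double bond. The product is a six-membered ring ketone with C3 as the carbonyl carbon, and C4 carries both a hydrogen and the allyl chain, attached through C7. The step drawn here, read from left to right, is a Claisen-type [3,3]-sigmatropic rearrangement of an allyl vinyl or allyl aryl ether, sulfide or amine.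

The saddle point and the minima on both sides were optimised at B3LYP-D3(BJ)/def2-SVP in gas phase. At the saddle point, the six atoms C3, O2, C10, C6, C7 and C4 form a ring with a boat shape, lying roughly as in the boat form of cyclohexane. Every other level here is a single point on those geometries. Two questions stand open. How high is the barrier at the level of the optimisation? How far does that number differ at the other levels?

Unless something else is named, barriers are counted from the reactant at its lowest located minimum and given in electronic energy, in the gas phase, at B3LYP-D3(BJ)/def2-SVP. The calculation gives a barrier of 38.1 kcal/mol in electronic energy above the reactant at its lowest located minimum at B3LYP-D3(BJ)/def2-SVP in the gas phase. The first single point returns a barrier of 41.1 kcal/mol in electronic energy above the reactant at its lowest located minimum at B3LYP/def2-SVP//B3LYP-D3(BJ)/def2-SVP in the gas phase. Another basis set enters with a barrier of 39.5 kcal/mol in electronic energy above the reactant at its lowest located minimum at B3LYP/6-31G(d)//B3LYP-D3(BJ)/def2-SVP in the gas phase. The third single point, which shares that basis set, brings a barrier of 36.5 kcal/mol in electronic energy above the reactant at its lowest located minimum at B3LYP-D3(BJ)/6-31G(d)//B3LYP-D3(BJ)/def2-SVP in the gas phase. Two levels remain, each with a functional and a basis set of its own. The first of them leads to a barrier of 45.1 kcal/mol in electronic energy above the reactant at its lowest located minimum at M06-2X/6-311+G(d,p)//B3LYP-D3(BJ)/def2-SVP in the gas phase. The second leads to a barrier of 44.6 kcal/mol in electronic energy above the reactant at its lowest located minimum at ωB97X-D/def2-TZVP//B3LYP-D3(BJ)/def2-SVP in the gas phase.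

Now the reaction energies. The step carries a reaction energy that comes to 10.5 kcal/mol in electronic energy between the reactant and the product, each at its lowest located minimum at B3LYP-D3(BJ)/def2-SVP in the gas phase. The first single point returns a reaction energy that comes to 10.9 kcal/mol in electronic energy between the reactant and the product, each at its lowest located minimum at B3LYP/def2-SVP//B3LYP-D3(BJ)/def2-SVP in the gas phase. The next brings a reaction energy that comes to 10.0 kcal/mol in electronic energy between the reactant and the product, each at its lowest located minimum at B3LYP/6-31G(d)//B3LYP-D3(BJ)/def2-SVP in the gas phase. The third yields a reaction energy that comes to 9.7 kcal/mol in electronic energy between the reactant and the product, each at its lowest located minimum at B3LYP-D3(BJ)/6-31G(d)//B3LYP-D3(BJ)/def2-SVP in the gas phase. The fourth leads to a reaction energy that comes to 10.9 kcal/mol in electronic energy between the reactant and the product, each at its lowest located minimum at M06-2X/6-311+G(d,p)//B3LYP-D3(BJ)/def2-SVP in the gas phase. The fifth leads to a reaction energy that comes to 8.8 kcal/mol in electronic energy between the reactant and the product, each at its lowest located minimum at ωB97X-D/def2-TZVP//B3LYP-D3(BJ)/def2-SVP in the gas phase.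

How large is each difference in the barrier from the level of the optimisation? Taking the levels in the same sequence, going from B3LYP-D3(BJ)/def2-SVP to B3LYP/def2-SVP//B3LYP-D3(BJ)/def2-SVP, in electronic energy in the gas phase, raises the barrier, counted from the reactant at its lowest located minimum, by 3.0 kcal/mol. For the next single point, going from B3LYP-D3(BJ)/def2-SVP to B3LYP/6-31G(d)//B3LYP-D3(BJ)/def2-SVP, in electronic energy in the gas phase, raises the barrier, counted from the reactant at its lowest located minimum, by 1.4 kcal/mol. For the third, going from B3LYP-D3(BJ)/def2-SVP to B3LYP-D3(BJ)/6-31G(d)//B3LYP-D3(BJ)/def2-SVP, in electronic energy in the gas phase, lowers the barrier, counted from the reactant at its lowest located minimum, by 1.6 kcal/mol. For the fourth, going from B3LYP-D3(BJ)/def2-SVP to M06-2X/6-311+G(d,p)//B3LYP-D3(BJ)/def2-SVP, in electronic energy in the gas phase, raises the barrier, counted from the reactant at its lowest located minimum, by 7.0 kcal/mol. For the fifth, going from B3LYP-D3(BJ)/def2-SVP to ωB97X-D/def2-TZVP//B3LYP-D3(BJ)/def2-SVP, in electronic energy in the gas phase, raises the barrier, counted from the reactant at its lowest located minimum, by 6.5 kcal/mol.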